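Good morning, everyone. We begin at the reactant end of the path, before any bond has started to change. On the board you have the reaction as drawn: `[CH:6]#[N+:1][NH-:5].COc1ccc(S(=O)(=O)[C:7]#[N:9])cc1>>COc1ccc(S(=O)(=O)[c:7]2[nH:5][n:1][cH:6][n:9]2)cc1`.

As drawn, from left to right, this step is a 1,3-dipolar cycloaddition of a nitrile imine to a nitrile.

What do you have on the left? Two separate molecules. The nitrile imine `[CH:6]#[N+:1][NH-:5]` is a chain of three heavy atoms: C6, N1 and N5. C6 carries a hydrogen and is joined to N1 by a triple bond. N1 bears the formal positive charge, carries no further group, and is joined by a single bond to N5. N5 bears the formal negative charge and a hydrogen of its own. So each end of this chain carries a hydrogen and nothing else.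

Now the nitrile `COc1ccc(S(=O)(=O)[C:7]#[N:9])cc1`. Its reacting part is the triple bond between C7 and N9. What sits on C7? A sulfonyl group: a sulfur atom with two oxygens, which also holds a benzene ring, and that ring has a methoxy group para to the sulfur. N9 is the open end of the nitrile and carries no group at all.

Which bonds have to form? Read the right-hand side, `COc1ccc(S(=O)(=O)[c:7]2[nH:5][n:1][cH:6][n:9]2)cc1`. Two bonds form. C6-N9 forms, joining the carbon end of the chain to the nitrogen of the nitrile. N5-C7 forms, joining the nitrogen end of the chain to the carbon of the nitrile. Does anything break? As drawn, no: every heavy atom stays attached. C6-N1 and N9-C7, both drawn triple on the left, stand as ring bonds on the right.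

The product has a five-membered ring of two carbons and three nitrogens. Walk around it and you pass C7, N5, N1, C6 and N9, then return to C7. The sulfonyl group is still on C7, the ring carbon between N5 and N9. The hydrogens are still on N5 and C6.

And between the two ends of the path? At the saddle point the reacting atoms form a ring of five atoms.

At B3LYP-D3(BJ)/def2-SVP in the gas phase: electronic energies, counted from the complex of the two partners; a bond's progress is the share made of its change in Wiberg bond order between the path's two ends. 8.0 kcal/mol is the barrier, -82.8 kcal/mol the reaction energy. The saddle point in numbers: C6-N9 2.40 Å (bond order 0.20) and N5-C7 2.08 Å (bond order 0.30). On the mean the two forming bonds have come 19% of their way at the saddle point; the 47 steps of its class computed alike show a median of 17%, eight of ten between 15% and 18%: this step lies at the upper edge of that span, within a point of its end. Cut in two at their median reaction energy, -78.0 kcal/mol, these steps stand so: the more downhill half has its saddle points at a median of 17%, the other half at 17%: within a point of each other: in this class the two halves do not part; this step is of the more downhill half. Three classes, computed alike and ordered by their median reaction energies, each with that median and, behind it, the median of how far the bonds have come at its saddle points: this step's class, 47 steps: -78.0 kcal/mol, 17%; a [3,3]-sigmatropic rearrangement of an allylic cyanate or thiocyanate to an isocyanate or isothiocyanate, 165 steps: -29.7 kcal/mol, 38%; an azide-tetrazole ring closure, 385 steps: +0.9 kcal/mol, 36%. In this step's class the bonds have come within 2 points of the class's median in eight of ten or more of the steps: so much to allow for on a next step of the class. At the more reliable ωB97M-V/def2-TZVP the median reaction energy for the azide-tetrazole ring closure would be about -5 kcal/mol in place of +0.9 kcal/mol, so over half of the steps counted for it are downhill, not uphill.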